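`COC(=O)[C:4]1=[CH:7][C@H:5]2[C@@H](C(N)=O)C[C@@H:3]1[O:9][C:8]2=O`

We have two bonds to break on this board, C5-C8 and C3-O9, in `COC(=O)[C:4]1=[CH:7][C@H:5]2[C@@H](C(N)=O)C[C@@H:3]1[O:9][C:8]2=O>>COC(=O)[C:4]1=[CH:3]C[C@H](C(N)=O)[CH:5]=[CH:7]1.O=[C:8]=[O:9]`. No new bond between separate atoms is drawn, so everything else is a reshuffling of the bonds already there. Let us read the left side slowly. C8 and O9 form a two-atom bridge between C3 and C5, and C8 also carries a carbonyl oxygen. C4 bears the ester group, and the amide group stands on the ring carbon next to C5. Now the right side. C8 and O9 have left as carbon dioxide, and a ring of six carbons remains. C7-C4 drops to a single bond, C5-C7 rises to a double bond, and C4-C3 rises to a double bond. O9-C8 rises to a double bond in the departing molecule.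

The step drawn here, read from left to right, is a retro-Diels-Alder loss of carbon dioxide from the bicyclic adduct of a 2-pyrone and an alkene.

How high is the saddle point between these two structures? And when somebody quotes its height, which number do we mean? Is there one number, or does it depend on the kind of energy and the level of theory we pick?

Before we write any energy down, we fix the convention: energies are given in electronic energy at ωB97M-V/def2-TZVP//B3LYP-D3(BJ)/def2-SVP in the gas phase, unless something else is named, and a barrier is counted from the reactant at its lowest located minimum. Our starting entry for this saddle point is a 37.3 kcal/mol barrier in electronic energy above the reactant at its lowest located minimum at ωB97M-V/def2-TZVP//B3LYP-D3(BJ)/def2-SVP in the gas phase.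

Now we walk through the kinds of energy. With the vibrational zero point included, we write a 34.6 kcal/mol barrier in electronic energy with zero-point energy above the reactant at its lowest located minimum at ωB97M-V/def2-TZVP//B3LYP-D3(BJ)/def2-SVP in the gas phase. The enthalpy entry is a 35.0 kcal/mol barrier in enthalpy above the reactant at its lowest located minimum at ωB97M-V/def2-TZVP//B3LYP-D3(BJ)/def2-SVP in the gas phase. The next entry on the board is a 34.2 kcal/mol barrier in free energy (harmonic, 1 atm) above the reactant at its lowest located minimum at ωB97M-V/def2-TZVP//B3LYP-D3(BJ)/def2-SVP in the gas phase. A different treatment of the low modes gives us a 34.2 kcal/mol barrier in free energy (low modes after Grimme, 1 atm) above the reactant at its lowest located minimum at ωB97M-V/def2-TZVP//B3LYP-D3(BJ)/def2-SVP in the gas phase.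

The standard state of a free energy is the reference pressure or, for a dissolved species, the reference concentration at which each species is taken to stand when that free energy is quoted. Changing that reference, we write a 34.2 kcal/mol barrier in free energy (harmonic, 1 M) above the reactant at its lowest located minimum at ωB97M-V/def2-TZVP//B3LYP-D3(BJ)/def2-SVP in the gas phase. The low-mode treatment on that same reference gives a 34.2 kcal/mol barrier in free energy (low modes after Grimme, 1 M) above the reactant at its lowest located minimum at ωB97M-V/def2-TZVP//B3LYP-D3(BJ)/def2-SVP in the gas phase.

What happens when we keep the structures and change the method? On the geometries optimised at B3LYP-D3(BJ)/def2-SVP, the saddle point's and those of the minima on both sides, the barrier in electronic energy above the reactant at its lowest located minimum in the gas phase comes to 30.6 kcal/mol at B3LYP-D3(BJ)/def2-SVP, 30.2 kcal/mol at B3LYP-D3(BJ)/6-31G(d), 39.7 kcal/mol at M06-2X/6-31G(d), 34.2 kcal/mol at PBE0-D3(BJ)/def2-TZVP and 37.3 kcal/mol at ωB97M-V/def2-TZVP. Now we take the methods one at a time, against the method of the geometry. For the first pair, going from B3LYP-D3(BJ)/def2-SVP to B3LYP-D3(BJ)/6-31G(d)//B3LYP-D3(BJ)/def2-SVP, in electronic energy in the gas phase, moves the barrier, counted from the reactant at its lowest located minimum, by 0.4 kcal/mol, which counts as about the same. Next on the board, going from B3LYP-D3(BJ)/def2-SVP to M06-2X/6-31G(d)//B3LYP-D3(BJ)/def2-SVP, in electronic energy in the gas phase, raises the barrier, counted from the reactant at its lowest located minimum, by 9.1 kcal/mol. For the last pair, going from B3LYP-D3(BJ)/def2-SVP to PBE0-D3(BJ)/def2-TZVP//B3LYP-D3(BJ)/def2-SVP, in electronic energy in the gas phase, raises the barrier, counted from the reactant at its lowest located minimum, by 3.6 kcal/mol.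

What does a surrounding medium do to the barrier? Two models of one solvent come up here: going from the gas phase to a conductor-like polarizable continuum model of acetonitrile at B3LYP-D3(BJ)/def2-SVP, in electronic energy, moves the barrier, counted from the reactant at its lowest located minimum, by 0.4 kcal/mol, which counts as about the same, and going from the gas phase to the SMD (solvation model based on density) continuum model of acetonitrile at B3LYP-D3(BJ)/def2-SVP, in electronic energy, moves the barrier, counted from the reactant at its lowest located minimum, by 0.4 kcal/mol, which counts as about the same. Two models of a second solvent complete the board: going from the gas phase to a conductor-like polarizable continuum model of toluene at B3LYP-D3(BJ)/def2-SVP, in electronic energy, moves the barrier, counted from the reactant at its lowest located minimum, by 0.3 kcal/mol, which counts as about the same, and going from the gas phase to the SMD (solvation model based on density) continuum model of toluene at B3LYP-D3(BJ)/def2-SVP, in electronic energy, moves the barrier, counted from the reactant at its lowest located minimum, by 0.3 kcal/mol, which counts as about the same.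

Where does the step lead? The path shows a -6.3 kcal/mol reaction energy in electronic energy between the minima at the two ends of the path at ωB97M-V/def2-TZVP//B3LYP-D3(BJ)/def2-SVP in the gas phase. The step shows a -8.4 kcal/mol reaction energy in electronic energy between the minima at the two ends of the path at B3LYP-D3(BJ)/def2-SVP in the gas phase.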